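Let us begin with what the board shows us. On the left we have `[CH2:9]=[N+:5]=[N-:6]`: C9 carries two hydrogens and is bonded to N5, and N6 stands at the open end of the chain with nothing further on it. On the right we have `COC[C:8]#[CH:4]`: C4 carries one hydrogen, C8 carries the methoxymethyl group, and the ether oxygen stands one carbon away from C8. C4 and C8 are joined by the triple bond.

C9 and N6 must each find a carbon of that triple bond, and there are two ways to pair them. In `[CH2:9]=[N+:5]=[N-:6].COC[C:8]#[CH:4]>>COC[C:8]1=[CH:4][CH2:9][N:5]=[N:6]1`, C9-C4 forms and N6-C8 forms; this is the path we call substituted carbon at nitrogen, with C8 bonded to N6 in `COCC1=CCN=N1`. In `[CH2:9]=[N+:5]=[N-:6].COC[C:8]#[CH:4]>>COC[C:8]1=[CH:4][N:6]=[N:5][CH2:9]1`, C9-C8 forms and N6-C4 forms; this is the substituted carbon at carbon path, with C8 bonded to C9 in `COC[C:8]1=[CH:4][N:6]=[N:5][CH2:9]1`. Each product has a ring of five atoms, and in each of them C9-N5 drops to a single bond and C4-C8 drops to a double bond.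

What would one foresee from these drawings alone? The forecaster reasoned that C9 would be the nucleophilic end of diazomethane. It expected that C4 would carry the larger coefficient in the empty orbital of the alkyne and would be the more exposed carbon. The forecaster judged that C9 should bond to C4 and that N6 should close onto C8. The forecaster expected that the substituted carbon at nitrogen path would have the lower barrier. The forecaster assumed that the remote ether oxygen would bias the alkyne only mildly, and it put a figure on the gap between the two barriers.

Unless something else is named, barriers are counted from the separated molecules and given in electronic energy, in the gas phase, at ωB97M-V/def2-TZVP//B3LYP-D3(BJ)/def2-SVP. On the orientation, the blind forecast that the substituted carbon at nitrogen path would have the lower barrier holds: the barrier in electronic energy above the separated molecules at ωB97M-V/def2-TZVP//B3LYP-D3(BJ)/def2-SVP in the gas phase on the substituted carbon at nitrogen path, 14.7 kcal/mol, is lower than that on the substituted carbon at carbon path, 16.0 kcal/mol. The blind forecast of 2.5 kcal/mol for the gap by which the substituted carbon at nitrogen path would lie below the other, both barriers taken in electronic energy above the separated molecules at ωB97M-V/def2-TZVP//B3LYP-D3(BJ)/def2-SVP in the gas phase, came out 1.2 kcal/mol too large, which counts as a hit.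

Now we walk each path up to its saddle point. In both paths the reacting atoms form a ring of five atoms at the transition state. The saddle point that joins C9 to C4 has C9-C4 at 2.22 Å and N6-C8 at 2.40 Å at the transition state of the substituted carbon at nitrogen path. Where C9 meets C8, the saddle point has C9-C8 at 2.25 Å and N6-C4 at 2.31 Å at the transition state of the substituted carbon at carbon path.

We put the two paths side by side on the board: the substituted carbon at nitrogen path is favoured over the substituted carbon at carbon path, of the paths computed. As for the size of the gap, the barrier in electronic energy above the separated molecules at ωB97M-V/def2-TZVP//B3LYP-D3(BJ)/def2-SVP in the gas phase of the substituted carbon at carbon path lies 1.3 kcal/mol above that of the substituted carbon at nitrogen path.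

What sets the two saddle points apart? We ask how far the forming bonds have come. By bond order is meant the Wiberg bond order in the IAO basis, at B3LYP-D3(BJ)/def2-SVP. The mean share of their change in bond order that the two forming bonds have made at the transition state of the substituted carbon at nitrogen path, 25%, and that at the transition state of the substituted carbon at carbon path, 27%, are about the same. The transition state is early in both paths. Next we ask about the balance between the two forming bonds: the synchronicity at the transition state of the substituted carbon at carbon path, 0.88, is larger than that at the transition state of the substituted carbon at nitrogen path, 0.79. We then look across to the two products: the reaction energy in electronic energy between the separate, relaxed molecules of the two sides at ωB97M-V/def2-TZVP//B3LYP-D3(BJ)/def2-SVP in the gas phase on the substituted carbon at nitrogen path, -58.9 kcal/mol, is lower than that on the substituted carbon at carbon path, -57.3 kcal/mol. One line remains for the board: the barrier in electronic energy above the separated molecules at B3LYP-D3(BJ)/def2-SVP in the gas phase on the substituted carbon at carbon path, 12.7 kcal/mol, is higher than that on the substituted carbon at nitrogen path, 11.3 kcal/mol.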